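`COC(OC)/[CH:8]=[CH:4]\[O:3][CH2:9][CH:2]=[CH2:5]`

Two bonds carry this step: C8-C5 forms and O3-C9 breaks. The starting material is `COC(OC)/[CH:8]=[CH:4]\[O:3][CH2:9][CH:2]=[CH2:5]`, an allyl group hanging on the oxygen O3 of an enol ether, with a dimethyl acetal carbon attached to C8. The product is `COC(OC)[C@@H:8]([CH2:5][CH:2]=[CH2:9])[CH:4]=[O:3]`, an aldehyde that bears the allyl group on C8.

Reading the drawn structures, the other four bonds of the reacting chain change as well. C4-O3 rises to a double bond and becomes the aldehyde carbonyl. C9-C2 rises to a double bond and becomes the new vinyl end. C8-C4 drops to a single bond. C2-C5 drops to a single bond. At the saddle point the reacting atoms O3, C4, C8, C5, C2 and C9 form a ring of six atoms, and the optimised structure has it as a boat.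

How high is the climb to that boat? And how does the answer depend on the level at which the energy is taken, when the saddle point and the minima on both sides stay as optimised? A convention comes before any energy: the level is B3LYP-D3(BJ)/def2-SVP in the gas phase and the energies are given in electronic energy, unless something else is named; a barrier is counted from the reactant at its lowest located minimum.

For the geometry's own level the calculation gives a 28.0 kcal/mol barrier in electronic energy above the reactant at its lowest located minimum at B3LYP-D3(BJ)/def2-SVP in the gas phase. The other levels are single points on those geometries. Without the dispersion term, the same basis set yields a 33.0 kcal/mol barrier in electronic energy above the reactant at its lowest located minimum at B3LYP/def2-SVP//B3LYP-D3(BJ)/def2-SVP in the gas phase. Next comes a 31.5 kcal/mol barrier in electronic energy above the reactant at its lowest located minimum at B3LYP/6-31G(d)//B3LYP-D3(BJ)/def2-SVP in the gas phase. The next two levels give a 35.3 kcal/mol barrier in electronic energy above the reactant at its lowest located minimum at M06-2X/6-311+G(d,p)//B3LYP-D3(BJ)/def2-SVP in the gas phase and a 36.5 kcal/mol barrier in electronic energy above the reactant at its lowest located minimum at M06-2X/def2-TZVP//B3LYP-D3(BJ)/def2-SVP in the gas phase. The remaining level has a 34.1 kcal/mol barrier in electronic energy above the reactant at its lowest located minimum at ωB97X-D/6-311+G(d,p)//B3LYP-D3(BJ)/def2-SVP in the gas phase.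

What does the step release? Computed at the geometry's own level, the step has a reaction energy of -20.2 kcal/mol in electronic energy between the separate, relaxed molecules of the two sides at B3LYP-D3(BJ)/def2-SVP in the gas phase. One of the single points returns a reaction energy of -19.9 kcal/mol in electronic energy between the separate, relaxed molecules of the two sides at M06-2X/6-311+G(d,p)//B3LYP-D3(BJ)/def2-SVP in the gas phase.

Now the shifts against the geometry's own level, in the same order. In electronic energy in the gas phase, the change from B3LYP-D3(BJ)/def2-SVP to B3LYP/def2-SVP//B3LYP-D3(BJ)/def2-SVP raises the barrier, counted from the reactant at its lowest located minimum, by 5.1 kcal/mol. In electronic energy in the gas phase, the change from B3LYP-D3(BJ)/def2-SVP to B3LYP/6-31G(d)//B3LYP-D3(BJ)/def2-SVP raises the barrier, counted from the reactant at its lowest located minimum, by 3.6 kcal/mol. In electronic energy in the gas phase, the change from B3LYP-D3(BJ)/def2-SVP to M06-2X/6-311+G(d,p)//B3LYP-D3(BJ)/def2-SVP raises the barrier, counted from the reactant at its lowest located minimum, by 7.3 kcal/mol. In electronic energy in the gas phase, the change from B3LYP-D3(BJ)/def2-SVP to M06-2X/def2-TZVP//B3LYP-D3(BJ)/def2-SVP raises the barrier, counted from the reactant at its lowest located minimum, by 8.5 kcal/mol. In electronic energy in the gas phase, the change from B3LYP-D3(BJ)/def2-SVP to ωB97X-D/6-311+G(d,p)//B3LYP-D3(BJ)/def2-SVP raises the barrier, counted from the reactant at its lowest located minimum, by 6.2 kcal/mol.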